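What does swapping the phenoxy group for a trifluoroacetyl group do to this rearrangement?

The single change between the two structures is one ring substituent: a trifluoroacetyl group in one member, a phenoxy group in the other. Written out with its labels, the trifluoroacetyl member runs `C[C:5](=[S:7])[O:9][c:3]1ccccc1C(=O)C(F)(F)F>>C[C:5]([S:7][c:3]1ccccc1C(=O)C(F)(F)F)=[O:9]`. The phenoxy member starts from `CC(=S)Oc1ccccc1Oc1ccccc1` and carries the same labels on its reacting atoms.

Read the reacting atoms off the drawing. C3 is the ring carbon that carries O9, and C5 is the carbon joined to O9 and S7. C3-S7 forms and C3-O9 breaks, O9-C5 rises to a double bond and C5-S7 drops to a single bond, so the ring passes from oxygen to sulfur. The varied group stands on the ring carbon next to C3, the atom that gains one bond and loses another.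

What does this one swap do to the barrier? How long are the two bonds at C3 at each transition state, what charge sits on the reacting atoms, and where does each step end?

What follows is electronic energy at ωB97M-V/def2-TZVP on geometries from B3LYP-D3(BJ)/def2-SVP in the gas phase, with each barrier counted from the reactant at its lowest located minimum, wherever nothing else is named. In the calculation, from the phenoxy member to the trifluoroacetyl member the barrier in electronic energy above the reactant at its lowest located minimum at ωB97M-V/def2-TZVP//B3LYP-D3(BJ)/def2-SVP in the gas phase goes down by 6.8 kcal/mol, from 44.1 kcal/mol to 37.3 kcal/mol.

Now to the transition states, one member beside the other. The charges are IAO charges and the bond orders are of Wiberg's kind, in the IAO basis, at B3LYP-D3(BJ)/def2-SVP. Both bonds in question meet at C3, right beside the changed group. Start with the bond being broken, the one holding the ring to oxygen. C3-O9 at the transition state of the phenoxy member, 1.86 Å, is longer than that bond at the transition state of the trifluoroacetyl member, 1.77 Å. Then the bond being made, to sulfur. C3-S7 at the transition state of the trifluoroacetyl member, 2.15 Å, is shorter than that bond at the transition state of the phenoxy member, 2.28 Å. Set side by side inside one structure, at the transition state of the phenoxy member, C3-O9 and C3-S7 are about equally far along. Along the whole path, the transition state is central in both members.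

Where does each step end? The reaction energy in electronic energy between the reactant and the product, each at its lowest located minimum at ωB97M-V/def2-TZVP//B3LYP-D3(BJ)/def2-SVP in the gas phase for the trifluoroacetyl member, -11.4 kcal/mol, is higher than that for the phenoxy member, -13.3 kcal/mol.

Now the charges, taking the reacting atoms one at a time. At the ring carbon, the charge on C3 at the transition state of the trifluoroacetyl member, 0.17 e, is more positive than that at the transition state of the phenoxy member, 0.11 e. At the oxygen being let go, the charge on O9 at the transition state of the phenoxy member, -0.35 e, is more negative than that at the transition state of the trifluoroacetyl member, -0.32 e. That leaves the atom taking up the ring. The charge on S7 at the transition state of the phenoxy member, -0.01 e, is more negative than that at the transition state of the trifluoroacetyl member, 0.07 e.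

Does the charge on S7 go along with the barrier in this pair?

In this pair the lower barrier in electronic energy above the reactant at its lowest located minimum at ωB97M-V/def2-TZVP//B3LYP-D3(BJ)/def2-SVP in the gas phase goes with the more positive charge on S7 at the transition state.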